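In `C[CH2:9][S:1][S@@:8](C)=[O:6]>>C[CH:9]=[S:1].C[S:8][OH:6]`, one bond has to form, H9-O6, and two have to break, H9-C9 and S1-S8. As drawn, from left to right, this step is a syn elimination of a thiosulfinate over five centres, giving a thiocarbonyl compound and a sulfenic acid. In the reactant `C[CH2:9][S:1][S@@:8](C)=[O:6]`, C9 carries H9 and a methyl group and is bonded to S1. S1 is bonded to S8, which carries another methyl group and O6. The hydrogen H9 has to pass from C9 to O6. C9-S1 rises to a double bond in `C[CH:9]=[S:1]`, and S8-O6 drops to a single bond in `C[S:8][OH:6]`. S1 stays with C9 and S8 stays with O6, so the reactant comes apart into two molecules. At the saddle point the reacting atoms C9, S1, S8, O6 and H9 form a ring of five atoms.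

The saddle point and the minima on both sides were optimised at B3LYP-D3(BJ)/def2-SVP, and every other level is a single point on those geometries. How high is the barrier on the optimised structures? What barrier does each single point assign to this saddle point, what reaction energy does each assign to the two sides, and how far does each barrier stand from the one at the level of the geometry?

What follows is electronic energy at B3LYP-D3(BJ)/def2-SVP in the gas phase wherever nothing else is named, with each barrier counted from the reactant at its lowest located minimum. For the optimised structures themselves the calculation arrives at a barrier in electronic energy above the reactant at its lowest located minimum at B3LYP-D3(BJ)/def2-SVP in the gas phase that comes to 16.6 kcal/mol. The first single point yields a barrier in electronic energy above the reactant at its lowest located minimum at B3LYP/def2-SVP//B3LYP-D3(BJ)/def2-SVP in the gas phase that comes to 16.1 kcal/mol. A second single point brings a barrier in electronic energy above the reactant at its lowest located minimum at M06-2X/6-31G(d)//B3LYP-D3(BJ)/def2-SVP in the gas phase that comes to 21.5 kcal/mol. The third comes out with a barrier in electronic energy above the reactant at its lowest located minimum at M06-2X/def2-TZVP//B3LYP-D3(BJ)/def2-SVP in the gas phase that comes to 25.8 kcal/mol. The fourth assigns a barrier in electronic energy above the reactant at its lowest located minimum at PBE0-D3(BJ)/def2-TZVP//B3LYP-D3(BJ)/def2-SVP in the gas phase that comes to 25.0 kcal/mol.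

Now the two sides of the drawn reaction, taken apart from the saddle point. Between the reactant and the pair of products stands a 15.4 kcal/mol reaction energy in electronic energy between the separate, relaxed molecules of the two sides at B3LYP-D3(BJ)/def2-SVP in the gas phase. The first single point on these minima supplies a 9.3 kcal/mol reaction energy in electronic energy between the separate, relaxed molecules of the two sides at B3LYP/def2-SVP//B3LYP-D3(BJ)/def2-SVP in the gas phase. The second supplies a 12.8 kcal/mol reaction energy in electronic energy between the separate, relaxed molecules of the two sides at M06-2X/6-31G(d)//B3LYP-D3(BJ)/def2-SVP in the gas phase. The third comes with an 18.6 kcal/mol reaction energy in electronic energy between the separate, relaxed molecules of the two sides at M06-2X/def2-TZVP//B3LYP-D3(BJ)/def2-SVP in the gas phase. The fourth comes with a 26.2 kcal/mol reaction energy in electronic energy between the separate, relaxed molecules of the two sides at PBE0-D3(BJ)/def2-TZVP//B3LYP-D3(BJ)/def2-SVP in the gas phase.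

What separates each barrier from the one on the optimised structures? Taking the levels in the same order, set against B3LYP-D3(BJ)/def2-SVP, B3LYP/def2-SVP//B3LYP-D3(BJ)/def2-SVP moves the barrier, counted from the reactant at its lowest located minimum, by 0.5 kcal/mol, which counts as about the same, both in electronic energy in the gas phase. For the second single point, set against B3LYP-D3(BJ)/def2-SVP, M06-2X/6-31G(d)//B3LYP-D3(BJ)/def2-SVP raises the barrier, counted from the reactant at its lowest located minimum, by 4.9 kcal/mol, both in electronic energy in the gas phase. For the third, set against B3LYP-D3(BJ)/def2-SVP, M06-2X/def2-TZVP//B3LYP-D3(BJ)/def2-SVP raises the barrier, counted from the reactant at its lowest located minimum, by 9.2 kcal/mol, both in electronic energy in the gas phase. For the fourth, set against B3LYP-D3(BJ)/def2-SVP, PBE0-D3(BJ)/def2-TZVP//B3LYP-D3(BJ)/def2-SVP raises the barrier, counted from the reactant at its lowest located minimum, by 8.4 kcal/mol, both in electronic energy in the gas phase.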